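`C/C(=N\N)[CH2:1][C:5]#[N:6]`

Two bonds carry this reaction: C1-N6 forms and C1-C5 breaks. Before trusting any picture of it, it pays to ask what has to be known.

The reactant is `C/C(=N\N)[CH2:1][C:5]#[N:6]`. A methylene carbon, C1, bears a cyano group through the carbon C5, and C5 is triply bonded to the terminal nitrogen N6. On its other side C1 is joined to the carbon of a hydrazone unit, which also holds a methyl group. The product is `C/C(=N\N)[CH2:1][N+:6]#[C-:5]`. Here the same two-atom unit hangs on C1 through N6, which now has a formal positive charge, while C5 sits at the end with a formal negative charge. The hydrazone part is drawn the same on both sides. So the two-atom unit has to turn round on C1, and the reacting atoms C1, C5 and N6 form a ring of three atoms at the transition state.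

What is open? How high does the energy stand at the top? Where on the way does the transition state lie? Does the path have a resting place in it? And where does each of the two bonds reach the middle of its change?

A sceptic wants the conventions fixed before any number. For the bonds, bond orders are Wiberg bond orders in the IAO basis and charges are IAO charges. For the energies, barriers are counted from the minimum at the reactant end of the path; unless something else is named they are given in electronic energy, in the gas phase, at B3LYP-D3(BJ)/def2-SVP.

Now to the reactant end, with an eye on the distance from C1 to each atom of the cyano group. 4% into the stretch of the path in which the bonds change, the electronic energy at B3LYP-D3(BJ)/def2-SVP in the gas phase stands at 37.4 kcal/mol above the minimum at the reactant end of the path; C1-N6 is 2.27 Å long (bond order 0.06), C1-C5 is 1.57 Å long (0.94).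

The next thing to know is the place of the top. According to the calculation, the transition state lies at 43% of the stretch of the path in which the bonds change. As a verdict on that place, judged by how far the bond changes have come, the transition state is central. Is there any stop on the way? In the computed profile, the path has a single stage.

What about each bond by itself? For the old bond, C1-C5 is half changed at 39% of the stretch of the path in which the bonds change. For the new bond, C1-N6 is half changed at 52% of that stretch.

Beyond the top, the same two distances and their bond orders are what to look at again, now with N6 as the partner of C1. 74% into the stretch of the path in which the bonds change, the electronic energy at B3LYP-D3(BJ)/def2-SVP in the gas phase stands at 50.5 kcal/mol above the minimum at the reactant end of the path; C1-N6 is 1.61 Å long (bond order 0.77), C1-C5 is 2.11 Å long (0.18).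

There remains the height of the top itself, and how it stands when the energy is evaluated a second way on the same geometry. The path's own profile has a barrier in electronic energy above the minimum at the reactant end of the path at B3LYP-D3(BJ)/def2-SVP in the gas phase that comes to 61.8 kcal/mol. The second evaluation yields a barrier in electronic energy above the minimum at the reactant end of the path at ωB97M-V/def2-TZVP//B3LYP-D3(BJ)/def2-SVP in the gas phase that comes to 58.4 kcal/mol.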